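Which bonds have to be made and broken in `COC(=O)C[C@@:6]1(C(F)(F)F)[CH2:3][C:7](=O)[O:4]1>>COC(=O)C[C:6](C(F)(F)F)=[O:4].O=[C:7]=[CH2:3]`?

Two bonds have to break, C3-C6 and O4-C7. As drawn, from left to right, this step is a [2+2] cycloreversion of a beta-lactone to a ketene and a carbonyl compound.

Let us take the molecules one at a time, beginning on the left. The reactant, `COC(=O)C[C@@:6]1(C(F)(F)F)[CH2:3][C:7](=O)[O:4]1`, holds a four-membered ring. Its members run C6, C3, C7, O4 and back to C6. C3 is a methylene carbon carrying two hydrogens. C7 carries a carbonyl oxygen outside the ring, and O4 is the ring oxygen joining C7 to C6. C6 carries two substituents beyond its ring neighbours, a trifluoromethyl group and a methylene group that leads on to a methyl ester, and it is drawn as a stereocentre.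

On the right stand two separate molecules. One is `COC(=O)C[C:6](=[O:4])C(F)(F)F`, a ketone whose carbonyl carbon is C6 and whose carbonyl oxygen is O4, with the trifluoromethyl group on one side and the ester-bearing methylene group on the other. The other is ketene, `[CH2:3]=[C:7]=O`, a chain of C3, C7 and the carbonyl oxygen of C7. The C6-O4 bond rises to a double bond, and the C3-C7 bond rises to a double bond. C6, now with three neighbours, is drawn with no stereocentre.

The energies are electronic, in the gas phase; by reaction energy is meant the difference between the separate, relaxed molecules of the two sides; only the level of the energy changes: the geometries are those of B3LYP-D3(BJ)/def2-SVP. For this step the calculation gives a reaction energy of 30.9 kcal/mol at B3LYP/def2-SVP and of 36.0 kcal/mol at B3LYP-D3(BJ)/def2-SVP: a shift of +5.1 kcal/mol. In this class, with 167 steps counted, the median shift is +5.4 kcal/mol, with eight of ten between +3.8 kcal/mol and +6.6 kcal/mol; among those counted, this step lies inside that span. As to a further step of the class, its reaction energy at B3LYP/def2-SVP plus 5.4 kcal/mol stands for the one at B3LYP-D3(BJ)/def2-SVP, give or take 1.6 kcal/mol (how far the span above reaches from its median); such a margin covers the move from one level to the other and says nothing of the error left at the second. This step by the rule: 30.9 kcal/mol plus 5.4 kcal/mol comes to 36.3 kcal/mol; at B3LYP-D3(BJ)/def2-SVP the calculation gives 36.0 kcal/mol, 0.3 kcal/mol away, inside the margin.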